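Begin with what the forecaster could see, and what not. It had the drawn structures and the bonds that change, and it saw no number of the calculation. You are in the same seat for the moment, so take a look at the step as drawn: `CC(=O)[CH:1]=[N+:5]=[N-:4].C[C:2]#[C:7]c1ncco1>>CC(=O)[C@H:1]1[N:5]=[N:4][C:2](C)=[C:7]1c1ncco1`.

As drawn, from left to right, this step is a 1,3-dipolar cycloaddition of a diazo compound to an alkyne.

Partner A is `CC(=O)[CH:1]=[N+:5]=[N-:4]`, which bears C1, N4 and N5, and partner B is `C[C:2]#[C:7]c1ncco1`, which bears C2 and C7.

What can you read off these structures? An acetyl group stands on C1, and C1 is joined to N5, which is joined to N4. In partner B a methyl group sits on C2 and an oxazole ring sits on C7. Two bonds must form: C1-C7 and N4-C2. The product has a ring of five atoms, namely C1, N5, N4, C2 and C7. The C1-N5 bond drops to a single bond. C7-C2 is drawn triple in partner B and double in the product.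

So how did the forecaster reason from there? The forecaster reasoned that the acetyl group would make the diazo group a weaker nucleophile. It judged that neither partner would be strongly activated toward the other. It thought that conjugation with the acetyl carbonyl would steady the diazo group a little. From these points the forecaster inferred a figure for the barrier.

What about the two new bonds? The forecaster argued that C1 would be the softer and more nucleophilic end of the diazo group. It thought that the oxazole ring would enhance the partial positive character of C7, which is probably mistaken, as such a ring tends to make the far alkyne carbon, C2, the more positive one. The forecaster guessed a length for C1-C7 and a greater one for N4-C2. And the look of the transition state? The forecaster reasoned that a strongly exothermic step should have an early transition state.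

Now you can open the calculation. Unless something else is named, an energy here is an electronic energy with zero-point energy at B3LYP-D3(BJ)/def2-TZVP on geometries from B3LYP-D3(BJ)/def2-SVP in the gas phase and a barrier is counted from the complex of the two partners.

How high is the climb? The calculation gives a barrier that comes to 25.9 kcal/mol above the complex of the two partners, in electronic energy with zero-point energy at B3LYP-D3(BJ)/def2-TZVP//B3LYP-D3(BJ)/def2-SVP in the gas phase. The blind forecast of 16.0 kcal/mol for the barrier in electronic energy with zero-point energy above the complex of the two partners at B3LYP-D3(BJ)/def2-TZVP//B3LYP-D3(BJ)/def2-SVP in the gas phase proved 9.9 kcal/mol too low.

And where does the path end? Beyond the saddle point comes a reaction energy of -30.5 kcal/mol between the minima at the two ends of the path, in electronic energy with zero-point energy at B3LYP-D3(BJ)/def2-TZVP//B3LYP-D3(BJ)/def2-SVP in the gas phase.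

Go back to the saddle point and ask how close the reacting atoms have come. The optimised structure has C1-C7 measuring 2.24 Å at the transition state. The forecast of 2.25 Å for C1-C7 proved 0.01 Å too long, which counts as a hit.

Turn to the other new bond, and you find N4-C2 measuring 2.22 Å. The forecast of 2.60 Å for N4-C2 proved 0.38 Å too long.

For comparison, the closed ring has C1-C7 measuring 1.49 Å at the product end of the path and N4-C2 measuring 1.43 Å.

You need one definition for the next question. By bond order is meant the Wiberg bond order in the IAO basis, by charge the IAO charge, at B3LYP-D3(BJ)/def2-SVP.

What do the bonds look like at the saddle point? The bond order of C1-C7 at the transition state, 0.31, and that of N4-C2, 0.29, are about the same. The bonds that the partners bring along show a bond order of 1.27 for C1-N5 at the transition state, a bond order of 2.35 for C7-C2 and a bond order of 2.30 for N5-N4.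

And the charge? Partner A has given up 0.09 e of charge at the transition state, and partner B has taken up 0.09 e of charge at the transition state.

How many stages does the path have? Along the path the bonds change in one stage.

Where on that path does the saddle point stand? C1-C7 stands at 30% of its change in bond order at the transition state, and N4-C2 stands at 26% of its change in bond order. The two forming bonds have made 28% of their change in bond order on average. The blind forecast that the transition state would be early holds: the transition state is early. For steps of this kind the more reliable ωB97M-V/def2-TZVP puts the reaction energy about 8 kcal/mol lower than B3LYP-D3(BJ)/def2-TZVP does, which would make it about -38 kcal/mol with zero-point energy for this step.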